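For the step `CCC[CH2:1][OH:3].Fc1cc(F)cc([N:4]=[CH2:5])c1>>CCC[CH:1]=[O:3].Fc1cc(F)cc([NH:4][CH3:5])c1`, how high is the barrier and what does the transition state look like?

The forecaster could see the structures, the bonds that change, the level and the medium; it could see no number of the calculation. As drawn, from left to right, this step is an uncatalysed transfer of two hydrogens from an alcohol to an imine. Partner A is `CCC[CH2:1][OH:3]`, which bears C1, H3, O3 and H1, and partner B is `[CH2:5]=[N:4]c1cc(F)cc(F)c1`, which bears N4 and C5. In partner A, C1 carries H1 and is bonded to O3, and O3 carries H3. In partner B, N4 is double-bonded to C5 and also stands on a benzene ring that bears two fluorine atoms. As drawn, H1 passes from C1 to C5, and H3 passes from O3 to N4. Two bonds form, H1-C5 and H3-N4, and two break, H1-C1 and O3-H3. C1-O3 rises to a double bond and C5-N4 drops to a single bond.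

The forecaster pictured H3 leaving O3 for N4 with H1 leaving C1 for C5 in a cyclic arrangement. The forecaster reasoned that the fluorinated ring would make C5 more electrophilic and N4 a poorer proton acceptor, so that the two effects should partly cancel. The forecaster judged the step demanding because no catalyst would polarise either partner. It reasoned that H1 would have to stretch away from C1 before the new bond to C5 gained much strength. The barrier from separated molecules was expected to carry the added cost of bringing them into an ordered arrangement. The forecaster assumed that moving a proton between two heteroatoms was intrinsically easy. It expected O3-H3 to be clearly stretched beyond its normal length, with H3-N4 still longer. The forecaster reasoned that amine formation would roughly balance the unfavourable alcohol oxidation, so that the transition state should sit near the middle of the path.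

Now the calculation. The setting, unless another is named: free energy (low modes after Grimme, 1 atm), ωB97M-V/def2-TZVP//B3LYP-D3(BJ)/def2-SVP, the gas phase, with a barrier measured from the separated molecules. The height comes next. Level after level on the same structures (the saddle point and the minima on both sides, from B3LYP-D3(BJ)/def2-SVP), the barrier in free energy (low modes after Grimme, 1 atm) above the separated molecules in the gas phase reads 25.7 kcal/mol at B3LYP-D3(BJ)/def2-SVP, 35.8 kcal/mol at M06-2X/6-311+G(d,p), 23.6 kcal/mol at PBE0-D3(BJ)/def2-SVP, 34.0 kcal/mol at ωB97X-D/6-311+G(d,p) and 36.6 kcal/mol at ωB97M-V/def2-TZVP. The blind forecast of 36.0 kcal/mol for the barrier in free energy (low modes after Grimme, 1 atm) above the separated molecules at ωB97M-V/def2-TZVP//B3LYP-D3(BJ)/def2-SVP in the gas phase lies 0.6 kcal/mol under the calculated value and counts as a hit.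

The saddle point has a single imaginary frequency of 1460i cm-1. For H3, the computed path has O3-H3 at 0.98 Å at the reactant end of the path and O3-H3 at 1.26 Å at the transition state. The forecast of 1.15 Å for O3-H3 is 0.11 Å shorter than the calculated value. On the nitrogen side, the optimised structures give H3-N4 at 1.02 Å at the product end of the path and H3-N4 at 1.21 Å at the transition state. The forecast of 1.35 Å for H3-N4 is 0.14 Å longer than the calculated value. The other hydrogen stands between its two carbon atoms, with H1-C1 at 1.29 Å and H1-C5 at 1.48 Å.

Bond orders then say how far each bond has come, and bond orders are Wiberg bond orders in the IAO basis and charges are IAO charges, at B3LYP-D3(BJ)/def2-SVP. The heavy-atom framework shows a C1-O3 bond order of 1.26 at the transition state and a C5-N4 bond order of 1.40. For the transfer of H3, O3-H3 has made 54% of its change in bond order, and H3-N4 has made 54% of its change in bond order. For the transfer of H1, H1-C1 has made 41% of its change in bond order, and H1-C5 has made 39% of its change in bond order. On average the four forming and breaking bonds stand at 47% of their change in bond order. Along the path the bonds change in one stage. As for the look of the transition state, the blind forecast that the transition state would be central holds: the transition state is central.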